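The nitrile `N#CCN` and the ether `CCOC` combine to a single product in the step `NC[C:8]#[N:2].C[O:7][CH2:9]C>>C[O:7]/[C:8](CN)=[N:2]\[CH2:9]C`. The RGD1 data set reports no path followed from this saddle point at a DFT level; it assigned the saddle point to this reaction with a trained classifier. The saddle point and the energies are the set's: electronic energies at B3LYP-D3/TZVP in the gas phase, each side as the set optimised it, each molecule on its own. Ours, at B3LYP-D3(BJ)/def2-SVP on the set's geometries, are the bond orders (Wiberg, IAO basis) and the IAO charges. How high is the barrier, and how long are C9-N2, O7-C8 and C9-O7 at the transition state?

The solution begins with the drawn structures. In the reactants O7 carries a methyl group and the ethyl carbon C9, and C8 is joined to N2 by a triple bond and carries the aminomethyl group. In the product O7 is bonded to C8, C9 is bonded to N2, and the bond between C8 and N2 is drawn double. Between the two pictures C9-N2 forms, O7-C8 forms and C9-O7 breaks. The four atoms C9, O7, C8 and N2 make up a ring of four at the saddle point.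

The forecaster reasoned that neither the ether oxygen nor the nitrile nitrogen is an activated nucleophile, and that an alkyl group could not stabilise the growing charge separation. A very high barrier was therefore expected. The forecaster argued that bond breaking should run ahead of bond making in so tight a ring. It reasoned that the breaking carbon-oxygen bond should be strongly stretched, and that the forming one should be only a little shorter.

For the height of the step the calculation gives a 72.6 kcal/mol barrier above the separate reactants. On the barrier: the blind forecast of 58.0 kcal/mol for the barrier came out 14.6 kcal/mol too low. For the balance between the two sides the calculation gives a -9.2 kcal/mol reaction energy. The way back has an 81.8 kcal/mol reverse barrier above the product.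

The geometry of the ring comes next, and the calculation gives lengths of 2.40 Å for C9-N2 and 1.55 Å for O7-C8 and 2.06 Å for C9-O7 at the transition state. On the forming carbon-oxygen bond: the forecast of 1.95 Å for O7-C8 came out 0.40 Å too long. On the breaking one: the forecast of 2.05 Å for C9-O7 came out 0.01 Å too short, which counts as a hit. On the two forming bonds: the bond order of O7-C8 at the transition state, 0.69, is larger than that of C9-N2, 0.36. The calculated saddle point also has C8-N2 with a bond order of 2.21 at the transition state. On the position of the saddle point: the three forming and breaking bonds have made 55% of their change in bond order on average, and this is a central transition state.

In short: a barrier of 72.6 kcal/mol above the separate reactants at B3LYP-D3/TZVP; C9-N2 at 2.40 Å and O7-C8 at 1.55 Å and C9-O7 at 2.06 Å at the transition state.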